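`C[C:5]#[N+:4][O-:9].CC/[CH:2]=[N:8]/C`

One position varies in this series, the group on C5, and four groups are tried there: methyl, chloro, vinyl and trifluoromethyl. A sceptic wants the reaction itself on the table before any comparison. Take the methyl member as drawn: `C[C:5]#[N+:4][O-:9].CC/[CH:2]=[N:8]/C>>CC[C@@H:2]1[O:9][N:4]=[C:5](C)[N:8]1C`.

What has to change in it? The molecule `C[C:5]#[N+:4][O-:9]` holds the chain C5, N4, O9, with a formal positive charge on N4 and a formal negative charge on O9. The molecule `CC/[CH:2]=[N:8]/C` holds a double bond between C2 and N8. Two bonds form, C5-N8 and O9-C2, and a ring closes through C5, N4, O9, C2 and N8. In the drawn product N8-C2 drops to a single bond, and the triple bond C5-N4 of the reactant stands as a double bond.

Is that the same in every member? The other three start from `[O-][N+]#CCl` for chloro, `C=CC#[N+][O-]` for vinyl and `[O-][N+]#CC(F)(F)F` for trifluoromethyl, each with the same second molecule, and the same atoms carry the same labels. The same two bonds form in all four, and at the transition state the reacting atoms form a ring of five atoms in every member.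

Where, then, does the difference sit? The varied group is bonded directly to C5, the carbon that takes up the new bond to N8, and it stays on that carbon in the product, outside the ring as drawn. Read from the drawings, the members sort by the atom attached to C5: chlorine in the chloro member, carbon in the other three. Within those three, that carbon bears three hydrogens in methyl, three fluorines in trifluoromethyl, and a double bond to a methylene end in vinyl.

That leaves the open questions. How high is the barrier for each group? How far have the two new bonds come at the transition state, and how evenly? What happens to the reaction energy from member to member? Each of these needs a computed number. For what comes, the level is ωB97M-V/def2-TZVP//B3LYP-D3(BJ)/def2-SVP in the gas phase, the energies are given in electronic energy and a barrier is counted from the separated molecules, unless something else is named.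

The height of each barrier is the starting point. In rising order of the barrier in electronic energy above the separated molecules at ωB97M-V/def2-TZVP//B3LYP-D3(BJ)/def2-SVP in the gas phase: the trifluoromethyl member, 7.5 kcal/mol, and the chloro member, 7.6 kcal/mol, about the same; the vinyl member, 9.5 kcal/mol; the methyl member, 11.7 kcal/mol. The four barriers span a range of 4.2 kcal/mol between the lowest and the highest value of the barrier in electronic energy above the separated molecules at ωB97M-V/def2-TZVP//B3LYP-D3(BJ)/def2-SVP in the gas phase in the series.

What has to be known next is what moves from member to member alongside these barriers, one quantity at a time. The bonds at the transition state are the nearest thing to check, and for them bond orders are Wiberg bond orders in the IAO basis, at B3LYP-D3(BJ)/def2-SVP.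

How far along the path is the transition state? In the calculation, the transition state is early in all four members. How much of the bond change is done there? The two forming bonds have made 24% of their change in bond order on average at the transition state of the methyl member, and the two forming bonds have made 19% of their change in bond order on average at the transition state of the chloro member. For the other two groups, the two forming bonds have made 23% of their change in bond order on average at the transition state of the vinyl member, and the two forming bonds have made 20% of their change in bond order on average at the transition state of the trifluoromethyl member.

An average can hide a gap between the two bonds. Each has to be asked about on its own.

What of C5-N8, the bond to the carbon that carries the varied group? C5-N8 has made 30% of its change in bond order at the transition state of the methyl member, and C5-N8 has made 25% of its change in bond order at the transition state of the chloro member. Turning to the remaining two, C5-N8 has made 30% of its change in bond order at the transition state of the vinyl member, and C5-N8 has made 33% of its change in bond order at the transition state of the trifluoromethyl member. And what of O9-C2, the bond that closes the ring on the other side? In rising order of the share of its change in bond order that O9-C2 has made at the transition state: the trifluoromethyl member, 6%; the chloro member, 13%, and the vinyl member, 16%, and the methyl member, 18%, about the same. One member allows a direct statement on the two bonds: at the transition state of the trifluoromethyl member, O9-C2 is less advanced than C5-N8.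

How evenly, then, do the two bonds change across the series? In rising order of the synchronicity at the transition state: the trifluoromethyl member, 0.30; the chloro member, 0.67, and the vinyl member, 0.68, about the same; the methyl member, 0.77.

The last quantity to ask about belongs to the two ends of the path: the energy of the reaction as a whole. In rising order of the reaction energy in electronic energy between the separate, relaxed molecules of the two sides at ωB97M-V/def2-TZVP//B3LYP-D3(BJ)/def2-SVP in the gas phase: the chloro member, -56.8 kcal/mol; the trifluoromethyl member, -51.0 kcal/mol; the methyl member, -46.6 kcal/mol; the vinyl member, -44.9 kcal/mol. Does the reaction energy go along with the barrier here? Among the four members, in four of the five pairs that differ in both, the lower barrier in electronic energy above the separated molecules at ωB97M-V/def2-TZVP//B3LYP-D3(BJ)/def2-SVP in the gas phase goes with the lower reaction energy between the separate, relaxed molecules of the two sides, in the other one with the higher.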